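In the five-membered ring `Cl[C:7]1=[CH:8][CH:5]=[CH:1]C1` the chlorine sits on C7, one end of the four-carbon chain C7, C8, C5, C1; the other end, C1, carries only hydrogen, and both ends are tied to the ring methylene group. In `O=C[C:2](F)=[CH2:4]` the carbon C2 bears the fluorine and the aldehyde group, while C4 is a plain methylene end. The product `O=C[C@:2]1(F)[C@:7]2(Cl)C[C@@H:1]([CH:5]=[CH:8]2)[CH2:4]1` shows what has to happen. C7-C2 forms and C1-C4 forms, which joins the two halogen-bearing carbons to each other. C7-C8, C5-C1 and C2-C4 each drop to a single bond, and C8-C5 rises to a double bond. At the transition state the reacting atoms form a ring of six atoms, in the exo arrangement. How high does this one saddle point stand, and how does the answer depend on the kind of energy and on the starting point of the count? A convention comes before any value: barriers are counted from the separated molecules; unless something else is named they are given in electronic energy, in the gas phase, at ωB97M-V/def2-TZVP//B3LYP-D3(BJ)/def2-SVP. For the bare climb the calculation finds a barrier of 13.0 kcal/mol in electronic energy above the separated molecules at ωB97M-V/def2-TZVP//B3LYP-D3(BJ)/def2-SVP in the gas phase. With the vibrational ground level included, the same saddle point has a barrier of 14.8 kcal/mol in electronic energy with zero-point energy above the separated molecules at ωB97M-V/def2-TZVP//B3LYP-D3(BJ)/def2-SVP in the gas phase. The thermal terms lead to a barrier of 14.1 kcal/mol in enthalpy above the separated molecules at ωB97M-V/def2-TZVP//B3LYP-D3(BJ)/def2-SVP in the gas phase. The next kind of energy brings a barrier of 28.1 kcal/mol in free energy (harmonic, 1 atm) above the separated molecules at ωB97M-V/def2-TZVP//B3LYP-D3(BJ)/def2-SVP in the gas phase. What happens if the softest vibrations are handled differently? In the treatment after Grimme the entropy of each vibration lies between that of a harmonic oscillator and that of a free rotor, closer to the rotor the softer the vibration, while zero-point energy and enthalpy stay harmonic. The computed result is then a barrier of 28.4 kcal/mol in free energy (low modes after Grimme, 1 atm) above the separated molecules at ωB97M-V/def2-TZVP//B3LYP-D3(BJ)/def2-SVP in the gas phase. Changing the standard state of the harmonic value yields a barrier of 26.2 kcal/mol in free energy (harmonic, 1 M) above the separated molecules at ωB97M-V/def2-TZVP//B3LYP-D3(BJ)/def2-SVP in the gas phase. With both changes in place the step shows a barrier of 26.6 kcal/mol in free energy (low modes after Grimme, 1 M) above the separated molecules at ωB97M-V/def2-TZVP//B3LYP-D3(BJ)/def2-SVP in the gas phase. From where else can the count start? With the other zero the optimised structures give a barrier of 18.2 kcal/mol in electronic energy above the complex of the two partners at ωB97M-V/def2-TZVP//B3LYP-D3(BJ)/def2-SVP in the gas phase. The free energy from the same zero is a barrier of 22.1 kcal/mol in free energy (harmonic, 1 M) above the complex of the two partners at ωB97M-V/def2-TZVP//B3LYP-D3(BJ)/def2-SVP in the gas phase. How far apart do the two zeros lie at the level of the geometries? There, counted from the complex of the two partners the barrier in electronic energy at B3LYP-D3(BJ)/def2-SVP in the gas phase is 7.6 kcal/mol higher than counted from the separated molecules. One caution: in a basis of this size each partner borrows the other's basis functions once the two are close, which lowers the complex and the transition state by a few kcal/mol against the separated molecules (basis-set superposition).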